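`CC[C:4](=[O:9])/[CH:8]=[C:6](/C)[O:2][C:3](=O)CC>>CC/[C:4]([O:9][C:3](=O)CC)=[CH:8]/[C:6](C)=[O:2]`

`CC[C:4](=[O:9])/[CH:8]=[C:6](/C)[O:2][C:3](=O)c1ccc(Cl)cc1>>CC/[C:4]([O:9][C:3](=O)c1ccc(Cl)cc1)=[CH:8]/[C:6](C)=[O:2]`

Each of the two reactions drawn here, read from left to right, is a 1,5-shift of an acyl group between the two oxygens of an enol ester of a 1,3-dicarbonyl compound.

One group separates the two structures: C3, the carbonyl carbon of the acyl group, carries an ethyl group in the ethyl member and a 4-chlorophenyl group in the 4-chlorophenyl member. The rest of the drawing is common to both. Each reactant is an enol ester. Its ester oxygen O2 stands on C6, which also carries a methyl group and is double-bonded to C8, a carbon with one hydrogen. C8 is joined to C4, a ketone carbon that bears the carbonyl oxygen O9 and an ethyl group of its own; this ethyl group on C4 is present in both members and is not the group that varies. In both reactions O9-C3 forms and O2-C3 breaks. In the chain between the two oxygens, C6-O2 rises to a double bond and C8-C6 drops to a single bond, while C4-C8 rises to a double bond and O9-C4 drops to a single bond. The varied group sits directly on C3, the atom that exchanges one oxygen partner for the other. Each product is again an enol ester, now with the acyl group on O9; C4 is its enol carbon and bears that oxygen and the ethyl group, while C6 and O2 make up a methyl ketone.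

No structure is optimised anew for either level: the geometries are those of B3LYP-D3(BJ)/def2-SVP; two barriers that lie 1.0 kcal/mol or less apart count as too close to call; the barriers are told in electronic energy, in the gas phase; a barrier means, for both members, the height above the reactant at its lowest located minimum.

The barriers at B3LYP-D3(BJ)/def2-SVP are 13.2 kcal/mol for the ethyl member and 15.4 kcal/mol for the 4-chlorophenyl member; between the two lies a gap of 2.2 kcal/mol, the ethyl member being the lower.

The ethyl member's barrier stands at 12.8 kcal/mol and the 4-chlorophenyl member's at 15.1 kcal/mol at B3LYP-D3(BJ)/def2-TZVP: the two lie 2.3 kcal/mol apart, and the ethyl member has the lower barrier.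

Between B3LYP-D3(BJ)/def2-SVP and B3LYP-D3(BJ)/def2-TZVP the two barriers move by -0.4 kcal/mol (the ethyl member) and -0.3 kcal/mol (the 4-chlorophenyl member); with its sign, as the 4-chlorophenyl member's barrier less the ethyl member's, the gap reads +2.2 kcal/mol and then +2.3 kcal/mol: a move of 0.1 kcal/mol.

For the 311 pairs counted in this class, which 235 reactions make up, barriers move by 0.3 kcal/mol in the median, gaps by 0.3 kcal/mol, each taken without its sign; in eight of ten pairs the gap moves by 0.7 kcal/mol at most; among the 175 pairs with a called gap at B3LYP-D3(BJ)/def2-SVP the order is the same at B3LYP-D3(BJ)/def2-TZVP for 144, the other way round for none and too close to call for 31; this pair is one of those counted.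

Where a further pair of the class comes in, the estimate of the gap at B3LYP-D3(BJ)/def2-TZVP is the gap at B3LYP-D3(BJ)/def2-SVP, to within 0.7 kcal/mol in eight cases of ten; the barriers themselves move no further in this class: 0.3 kcal/mol in the median against 0.3 kcal/mol; these numbers are on the change of level alone, not on how true either level is.

With 0.1 kcal/mol, the move of this pair's gap lies within the 0.7 kcal/mol that eight of ten keep; the order of the two holds, with the ethyl member the lower at B3LYP-D3(BJ)/def2-SVP as at B3LYP-D3(BJ)/def2-TZVP.

How often such an estimate holds was counted on some computed cases of the class; for further cases it may hold less often.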